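The problem: take `N[CH:2]=[O:1].C=[C:8](N)[NH2:3]>>C=[C:8](N)[O:1][CH:2](N)[NH2:3]`. How high is the barrier, and which of the two new bonds, C2-N3 or C8-O1, is further along at the transition state? On the convention, energies are given in electronic energy at B3LYP-D3/TZVP in the gas phase, unless something else is named, and a barrier is counted from the separate reactants, each as the data set optimised it on its own. The energies are the RGD1 data set's own, at B3LYP-D3/TZVP; the set assigned the saddle point to this reaction with a trained classifier and reports no path followed from it at a DFT level; bond orders and charges are ours, at B3LYP-D3(BJ)/def2-SVP on the data set's geometries.

I read the structures before anything else. The one reactant is `N[CH:2]=[O:1]`. It has a carbonyl carbon C2, doubly bonded to O1, with an amino group and a hydrogen on it. The other reactant is `C=[C:8](N)[NH2:3]`. Its carbon C8 carries a methylene group through a double bond and two amino groups, and one of those nitrogens is N3. The product is a single molecule, `C=[C:8](N)[O:1][CH:2](N)[NH2:3]`.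

I compare the two sides atom by atom. In the reactant N3 is bonded to C8. In the product O1 sits between C8 and C2. In the product N3 is bonded to C2. So I commit to the list. C2-N3 forms. C8-O1 forms. C8-N3 breaks. C2-O1 drops to a single bond.

What shape does that give the saddle point? I count the reacting atoms: O1, C2, N3, C8. Each is tied to the next by one of the four bonds just named, so they close a ring of four atoms.

How long are the three forming and breaking bonds in that ring? The calculation gives 1.50 Å for C2-N3 and 1.74 Å for C8-O1 and 1.77 Å for C8-N3 at the transition state.

Lengths of unlike bonds are hard to set against each other. I want bond orders, and for those the charges are IAO charges and the bond orders are of Wiberg's kind, in the IAO basis, at B3LYP-D3(BJ)/def2-SVP on the data set's geometries. How do the two new bonds stand? The calculation finds that the bond order of C2-N3 at the transition state, 0.90, is larger than that of C8-O1, 0.54. What share of its change has each made? On that count C2-N3 has made 88% of its change in bond order at the transition state, and C8-O1 has made 54% of its change in bond order. For the breaking bond, C8-N3 has made 49% of its change in bond order. That leaves the second question of the problem: C2-N3 is further along than C8-O1 at the transition state.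

Where does the saddle point lie between the two sides? On the calculation's count, this is a late transition state.

Next comes the height. For the climb the calculation gives a barrier of 64.7 kcal/mol in electronic energy at B3LYP-D3/TZVP in the gas phase (above the separate reactants, each as the data set optimised it on its own). How do the two sides compare in energy? The calculation gives a reaction energy of 9.2 kcal/mol in electronic energy at B3LYP-D3/TZVP in the gas phase (between the molecules of the two sides, each as the data set optimised it on its own). And the way back? For that it gives a reverse barrier of 55.5 kcal/mol in electronic energy at B3LYP-D3/TZVP in the gas phase (above the product as the data set optimised it on its own).

In short: a barrier of 64.7 kcal/mol in electronic energy at B3LYP-D3/TZVP in the gas phase (above the separate reactants, each as the data set optimised it on its own); C2-N3 further along than C8-O1 at the transition state.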